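How far along its path does the saddle point of the step `C[C@@]1(S(C)(=O)=O)C[C@:3]2(C)[N:1]=[N:7][C@H:2]1[N:4]=[N:8]2>>C[C@@]1(S(C)(=O)=O)C[C:3](C)=[N:1][N:7]=[CH:2]1.[N:4]#[N:8]` lie, and where does that place the step among its like?

Two bonds have to be broken, C3-N8 and N4-C2. Across the same step, C3-N1 rises to a double bond, C2-N7 rises to a double bond, N8-N4 rises to a triple bond, and N7-N1 drops to a single bond. The step drawn here, read from left to right, is a retro-Diels-Alder loss of dinitrogen from the bicyclic adduct of an azine and an alkene.

The reactant `C[C@@]1(S(C)(=O)=O)C[C@:3]2(C)[N:1]=[N:7][C@H:2]1[N:4]=[N:8]2` has two bridgehead carbons, C3 and C2, and three bridges of two atoms each run between them. One bridge is the nitrogen pair N1 and N7, joined by a double bond, with N1 on C3 and N7 on C2. Another is the nitrogen pair N8 and N4, also joined by a double bond, with N8 on C3 and N4 on C2. The remaining bridge is made of carbon: a methylene group bonded to C3 and a quaternary carbon bonded to C2.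

The two bridgeheads are different as drawn. C3 bears a methyl group and has the methylene group as its carbon neighbour in the ring. C2 bears one hydrogen and has the quaternary carbon as its neighbour. That quaternary carbon bears a methyl group and a methylsulfonyl group, whose sulfur is bonded directly to the ring. The sulfonyl group therefore stands next to C2 and two bonds away from C3, and it sits on neither bridgehead itself.

With C3-N8 and N4-C2 broken, the pair N4 and N8 leaves as dinitrogen `N#N`. The organic product `C[C:3]1=[N:1][N:7]=[CH:2][C@](C)(S(C)(=O)=O)C1` is a six-membered ring. Its ring runs from C3 through N1, N7 and C2 to the quaternary carbon, then through the methylene group back to C3. In this product C3 keeps its methyl group and C2 keeps its hydrogen, and each of these two carbons now has three neighbours. The quaternary carbon keeps both its groups and remains a stereocentre as drawn.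

At B3LYP-D3(BJ)/def2-SVP in the gas phase: electronic energies, counted from the minimum at the reactant end of the path; a bond's progress is the share made of its change in Wiberg bond order between the path's two ends. The barrier comes to 7.6 kcal/mol, the reaction energy to -38.1 kcal/mol. At the saddle point C3-N8 measures 1.81 Å (bond order 0.56) and N4-C2 measures 1.79 Å (bond order 0.58). The 376 steps of its class, computed alike, have a median of 39% for how far the two breaking bonds have come at the saddle point, and eight of ten lie between 36% and 42%; here it is 40% on the mean: this step lies inside that span. Halved at the median of their reaction energies, -35.3 kcal/mol, these steps show a median of 38% at the saddle points of the more downhill half and of 39% in the other half: within a point of each other: in this class the two halves do not part; this step is of the more downhill half. Beside two other classes computed alike, from the most downhill on, each with its median reaction energy and the median of how far the bonds have come at its saddle points: this step's class, 376 steps: -35.3 kcal/mol, 39%; a Chapman rearrangement, 144 steps: -18.8 kcal/mol, 46%; a [2,3] rearrangement of an allyl sulfinate to an allyl sulfone, 38 steps: +3.2 kcal/mol, 46%. A next step of this step's class has 3 points to allow for around the class's median: eight of ten or more of its steps keep within that. At the more reliable ωB97M-V/def2-TZVP the median reaction energy for the [2,3] rearrangement of an allyl sulfinate to an allyl sulfone would be about -11 kcal/mol in place of +3.2 kcal/mol, so over half of the steps counted for it are downhill, not uphill.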